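`[Rh+2:5]<-1<-2<-3<-4(<-[cH]5[cH]4[cH]1[cH]3[cH-]25)(<-[n:4]1c(nc2ccc(cc2c1-c1ccccc1)[N+]([O-])=O)-c1c(O)ccc[cH:3]1)[O:2]C(=[O:1])C(C)(C)C`

The organic partner is a quinazoline, bound to Rh5 through the ring nitrogen N4. N4 is flanked by a carbon bearing a phenyl ring and by a carbon bearing a hydroxyphenyl ring, and C3 of the latter ring holds H3. A nitro group sits on the fused benzene ring. The step is drawn here: `[Rh+2:5]<-1<-2<-3<-4(<-[cH]5[cH]4[cH]1[cH]3[cH-]25)(<-[n:4]1c(nc2ccc(cc2c1-c1ccccc1)[N+]([O-])=O)-c1c(O)ccc[cH:3]1)[O:2]C(=[O:1])C(C)(C)C>>[Rh+2:5]<-1<-2<-3<-45(<-[cH]6[cH]1[cH]2[cH]4[cH-]36)(<-[n:4]1c(c2cc([N+]([O-])=O)ccc2nc1-c1[c:3]5cccc1O)-c1ccccc1)<-[O:2]=C(C(C)(C)C)[OH:1]`. The step is a carbon-hydrogen cleavage at rhodium in which a bound carboxylate takes the hydrogen. As drawn, Rh5-C3 and H3-O1 form, and C3-H3 breaks. A neural network potential named OrbMol v2 yielded the structures and energies. What sits on the metal? At the start Rh5 holds cyclopentadienyl and pivalate. The drawing omits it, but at the start C3 is in contact with Rh5. The complex holds one positive charge, and the counterion was left out. Opening the carboxylate chelate comes before this step and is not in the barrier.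

The forecaster, given the kind of step, the drawing and a short note on the start and no number, took the metal for a cationic rhodium on a bare cyclopentadienyl ring, poorer in donor strength than a permethylated ring and therefore more electrophilic, able to hold C3 firmly and acidify H3. It reasoned that the start was already a pre-organised side-on complex, with N4 bound, pivalate bound through O2 and the free oxygen O1 facing H3, so that the costly opening of the carboxylate and the approach of the ring were already paid and only a small barrier remained, well below the full value counted from a chelating carboxylate. It judged pivalate a somewhat stronger base than simpler carboxylates, which helped the proton transfer, and it pictured an early to central saddle point, with the bond from Rh5 to C3 nearly formed and C3-H3 stretched, the proton still closer to carbon than to O1. It thought the hydroxyl ortho to the ring junction could hold a hydrogen bond to the free quinazoline nitrogen, keeping the aryl ring coplanar and favouring the metallacycle. It took the phenyl beside N4 to add some crowding against the cyclopentadienyl ring and the acid, a feature that changed little along the step, and the nitro group to trim the donor power of N4 and keep the metal electrophilic. Finally it reckoned that the product gained a strong rhodium-aryl bond and kept the acid through its carbonyl oxygen O2, which made the step mildly downhill.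

The calculation comes next, energies first. OrbMol v2 was fitted to ωB97M-V/def2-TZVPD; a small network trained at this level on similar steps corrected the electronic energies. The electronic energies hold no zero-point energy, and a hydrogen moves in this step. Barriers count from the starting form, in gas-phase electronic energy. The step passes through a saddle point 3.3 kcal/mol above the start. The path started from a single initial conformer. The guess of 8.0 kcal/mol for the barrier came out 4.7 kcal/mol too high. The second minimum sits 21.0 kcal/mol below the first. The same saddle point leaves a barrier that comes to 24.3 kcal/mol for the way back. The guess for the end minus the start, -4.0 kcal/mol, proved 17.0 kcal/mol too high.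

The geometry follows, taken at the same points. Rh5-C3 goes from 2.47 Å in the starting form to 2.21 Å at the top of the barrier and to 2.01 Å in the final form. The forecast of 2.18 Å for Rh5-C3 at the transition state proved 0.03 Å too short. H3-O1 goes from 1.45 Å at the top of the barrier to 0.98 Å in the final form. At the top of the barrier the angle C3-H3-O1 comes to 161°. Rh5-O2 runs from 2.02 Å in the starting form to 2.07 Å at the top of the barrier and to 2.14 Å in the final form. In the starting form Rh5-N4 is 2.12 Å, at the top of the barrier 2.11 Å, in the final form 2.12 Å. The new ring in the final form runs through Rh5, N4, the carbon bearing the hydroxyphenyl ring, the junction carbon of that ring and C3. At the top of the barrier the angle N4-Rh5-C3 is 78°, in the final form 80°. The angle O2-Rh5-C3 measures 101° at the top of the barrier. In the starting form C3-H3 is 1.09 Å, at the top of the barrier 1.25 Å. For C3-H3 in the transition structure the guess stood at 1.37 Å, 0.12 Å too long.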